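Two bonds have to be made in `[CH:3]#[N+:9][CH2-:7].CC(C)(C)C[C:1]#[CH:6]>>CC(C)(C)C[C:1]1=[CH:6][CH:3]=[N:9][CH2:7]1`: C3-C6 and C7-C1. No bond is drawn as breaking. As drawn, from left to right, this step is a 1,3-dipolar cycloaddition of a nitrile ylide to an alkyne.

What do the drawn structures commit us to? In the ylide, C3 carries one hydrogen and is triply bonded to N9, which bears the formal positive charge, while C7 is the methylene end with the formal negative charge. In the alkyne, C6 is the terminal carbon and C1 carries the neopentyl group. C6-C1 and C3-N9 are each drawn as a triple bond on the left and as a double bond on the right. The product holds a five-membered ring.

That much is bookkeeping, and it says nothing about energy. What has to be known next? How high is the saddle point between these two ends, and measured from where? Does the figure stay put when the starting point moves? Does it stay put when the geometries are held and the method of the energy is changed?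

Barriers are counted from the separated molecules; unless something else is named they are given in electronic energy, in the gas phase, at ωB97M-V/def2-TZVP//B3LYP-D3(BJ)/def2-SVP. The calculation arrives at a barrier in electronic energy above the separated molecules at ωB97M-V/def2-TZVP//B3LYP-D3(BJ)/def2-SVP in the gas phase that comes to 10.4 kcal/mol.

A sceptic asks next about the zero. The separated molecules are one starting point. The complex of the two partners, the minimum at the reactant end of the path, is another. From that complex the climb comes out as a barrier in electronic energy above the complex of the two partners at ωB97M-V/def2-TZVP//B3LYP-D3(BJ)/def2-SVP in the gas phase that comes to 13.6 kcal/mol. The saddle point is the same one in both counts. How far apart do the two zeros lie at the level of the geometries? Counted from the complex of the two partners the barrier in electronic energy at B3LYP-D3(BJ)/def2-SVP in the gas phase is 3.9 kcal/mol higher than counted from the separated molecules. The depth of the complex is no sharp number here: in a double-zeta basis close partners borrow each other's basis functions, and that lowers both the complex and the transition state by a few kcal/mol against the separated molecules.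

The zero is one question and the method is the other. Now hold the structures and vary only the energy evaluated on them. On the geometries optimised at B3LYP-D3(BJ)/def2-SVP, the saddle point's and those of the minima on both sides, the barrier in electronic energy above the separated molecules in the gas phase comes to 8.1 kcal/mol at B3LYP-D3(BJ)/def2-SVP, 11.9 kcal/mol at B3LYP/6-31G(d), 8.0 kcal/mol at PBE0-D3(BJ)/def2-TZVP, 11.7 kcal/mol at ωB97X-D/def2-TZVP and 10.4 kcal/mol at ωB97M-V/def2-TZVP. Each entry can then be read against the level of the geometries. Against that reference, going from B3LYP-D3(BJ)/def2-SVP to B3LYP/6-31G(d)//B3LYP-D3(BJ)/def2-SVP, in electronic energy in the gas phase, raises the barrier, counted from the separated molecules, by 3.8 kcal/mol. In the same comparison, going from B3LYP-D3(BJ)/def2-SVP to ωB97X-D/def2-TZVP//B3LYP-D3(BJ)/def2-SVP, in electronic energy in the gas phase, raises the barrier, counted from the separated molecules, by 3.6 kcal/mol. And for the remaining functional, going from B3LYP-D3(BJ)/def2-SVP to PBE0-D3(BJ)/def2-TZVP//B3LYP-D3(BJ)/def2-SVP, in electronic energy in the gas phase, moves the barrier, counted from the separated molecules, by 0.1 kcal/mol, which counts as about the same.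

Where does the step lead? The step has a reaction energy in electronic energy between the minima at the two ends of the path at ωB97M-V/def2-TZVP//B3LYP-D3(BJ)/def2-SVP in the gas phase that comes to -88.5 kcal/mol. The step shows a reaction energy in electronic energy between the minima at the two ends of the path at B3LYP-D3(BJ)/def2-SVP in the gas phase that comes to -85.1 kcal/mol.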